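Let us put the two molecules side by side and read the drawing. In `CC(=O)[C:3]#[N+:1][O-:2]` the carbon C3 carries an acetyl group and is drawn with a triple bond to N1; N1 bears the formal positive charge and O2 the negative one. In `CS/[CH:6]=[CH:7]/C` the double bond C7-C6 has a methylthio group on C6 and a methyl group on C7, placed trans to each other. The product `CS[C@H:6]1[O:2][N:1]=[C:3](C(C)=O)[C@@H:7]1C` is a ring of five atoms as drawn.

Which connections make that ring? C3-C7 forms and O2-C6 forms. C3-N1 drops to a double bond, and C7-C6 drops to a single bond. So oxygen ends up on the carbon that holds sulfur, and the acetyl-bearing carbon ends up next to the methyl-bearing one. At the saddle point the reacting atoms form a ring of five atoms.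

Now we come to our real question at the board. How high is the barrier of this step, and what exactly do we mean when we quote it? One saddle point can carry several correct numbers, so we fix a convention before we write anything down: energies are given in electronic energy at ωB97M-V/def2-TZVP//B3LYP-D3(BJ)/def2-SVP in the gas phase, unless something else is named, and a barrier is counted from the separated molecules.

With that convention in place, the calculation gives a 7.5 kcal/mol barrier in electronic energy above the separated molecules at ωB97M-V/def2-TZVP//B3LYP-D3(BJ)/def2-SVP in the gas phase.

What do the other methods say when we keep the same geometries and only change the way the energy is evaluated? Here we find that on the geometries optimised at B3LYP-D3(BJ)/def2-SVP, the saddle point's and those of the minima on both sides, the barrier in electronic energy above the separated molecules in the gas phase comes to 1.6 kcal/mol at B3LYP-D3(BJ)/def2-SVP, 4.0 kcal/mol at B3LYP-D3(BJ)/def2-TZVP, 6.4 kcal/mol at M06-2X/6-311+G(d,p), 9.2 kcal/mol at ωB97X-D/def2-TZVP and 7.5 kcal/mol at ωB97M-V/def2-TZVP.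

We can also read each entry as a step away from the method that produced the geometries. Keeping the functional and changing only the basis set, going from B3LYP-D3(BJ)/def2-SVP to B3LYP-D3(BJ)/def2-TZVP//B3LYP-D3(BJ)/def2-SVP, in electronic energy in the gas phase, raises the barrier, counted from the separated molecules, by 2.5 kcal/mol. With another functional, going from B3LYP-D3(BJ)/def2-SVP to M06-2X/6-311+G(d,p)//B3LYP-D3(BJ)/def2-SVP, in electronic energy in the gas phase, raises the barrier, counted from the separated molecules, by 4.8 kcal/mol. And for the remaining case on our board, going from B3LYP-D3(BJ)/def2-SVP to ωB97X-D/def2-TZVP//B3LYP-D3(BJ)/def2-SVP, in electronic energy in the gas phase, raises the barrier, counted from the separated molecules, by 7.6 kcal/mol.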